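In `COC(=O)C[C:1](=[O:3])[CH:4]=[C:6]=[O:7].C[CH:2]=[O:5]>>COC(=O)C[C:1]1=[CH:4][C:6](=[O:7])[O:5][C@H:2](C)[O:3]1`, C1 bears the carbonyl oxygen O3 and a methylene group that leads on to a methyl ester. C4 links C1 to the ketene carbon C6, which bears O7. On the aldehyde, C2 bears a methyl group and a hydrogen and is double-bonded to O5. As drawn, from left to right, this step is a [4+2] cycloaddition of an alpha-oxoketene with a carbonyl compound to a 1,3-dioxin-4-one. Two bonds form, O3-C2 and C6-O5. The product as drawn holds a six-membered ring. In the drawing, C1-C4 rises to a double bond. O3-C1 drops to a single bond, and so do C4-C6 and C2-O5.

The forecaster reasoned that the central ketene carbon C6 should be strongly electrophilic and that the aldehyde oxygen O5 should be the natural nucleophile. O3 should attack C2 only once charge had been relayed through the conjugated chain. The forecaster inferred that C6-O5 should therefore change before O3-C2. The forecaster pictured one saddle point on a path running in two stages. The forecaster concluded that the transition state should be central, since one bond would be advanced and the other barely begun at it. The forecaster judged the height of the barrier above the complex from the reactive ketene and the small aldehyde.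

For the path itself, what follows is electronic energy at B3LYP-D3(BJ)/def2-SVP in the gas phase wherever nothing else is named, with each barrier counted from the complex of the two partners. Bond orders are Wiberg bond orders in the IAO basis. Where does the transition state lie? The transition state lies at 39% of the stretch of the path in which the bonds change. For the pair O3-C2 and C6-O5, 39% into the stretch of the path in which the bonds change, the electronic energy at B3LYP-D3(BJ)/def2-SVP in the gas phase stands at 6.5 kcal/mol above the complex of the two partners; O3-C2 is 2.21 Å long (bond order 0.16), C6-O5 is 2.01 Å long (0.26). As to the position of the saddle point, the blind forecast that the transition state would be central does not hold: the two forming bonds have made 21% of their change in bond order at the transition state, on average: by that measure (under 40% early, over 60% late) it is early; where it lies on the way, in per cent of the stretch, is another measure.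

How high is the climb? The calculation gives a barrier of 9.9 kcal/mol in electronic energy above the complex of the two partners at ωB97M-V/def2-TZVP//B3LYP-D3(BJ)/def2-SVP in the gas phase. Beside it stands a barrier of 6.5 kcal/mol in electronic energy above the complex of the two partners at B3LYP-D3(BJ)/def2-SVP in the gas phase. The blind forecast of 13.0 kcal/mol for the barrier in electronic energy above the complex of the two partners at B3LYP-D3(BJ)/def2-SVP in the gas phase was 6.5 kcal/mol too high.

Do the two forming bonds change together or one after the other? The blind forecast that C6-O5 would change before O3-C2 along the path has the numbers leaning in its favour: they put C6-O5 ahead, though not by enough on every measure for a firm call. C6-O5 reaches half of its change at 61% of the stretch of the path in which the bonds change; O3-C2 reaches half of its change at 68% of that stretch. The blind forecast that the path would run in two stages does not hold: the path has a single stage.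

Then, for O3-C2 and C6-O5, 76% into the stretch of the path in which the bonds change, the electronic energy at B3LYP-D3(BJ)/def2-SVP in the gas phase stands at 3.2 kcal/mol below the complex of the two partners; O3-C2 is 1.81 Å long (bond order 0.57), C6-O5 is 1.58 Å long (0.71). At 76% of that stretch the path is not yet at its end: the energy there lies 20.6 kcal/mol above the minimum at the product end of the path. The step as a whole comes with a -23.8 kcal/mol reaction energy in electronic energy between the minima at the two ends of the path at B3LYP-D3(BJ)/def2-SVP in the gas phase.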